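In the reaction as drawn, `CC(=O)[N-:4]/[N+:9](C)=[N:8]/C1CC1.C[CH:7]=[CH2:5]>>CC(=O)[N:4]1[N:9](C)[N:8](C2CC2)[C@@H:7](C)[CH2:5]1`, the acetyl group stands on N4 and the cyclopropyl group on N8, the two end atoms of the azimine, while one methyl group stands on the middle atom N9 and another on C7 of the alkene.

The step drawn here, read from left to right, is a 1,3-dipolar cycloaddition of an azimine to an alkene.

The azimine `CC(=O)[N-:4]/[N+:9](C)=[N:8]/C1CC1` carries a formal negative charge on N4 and a formal positive charge on N9, and a double bond joins N9 to N8. The alkene is propene, `[CH2:5]=[CH:7]C`: C7 bears one hydrogen beside its methyl group, and C5 is the methylene end, joined to C7 by a double bond. Two bonds form, N8-C7 and N4-C5. N8-N9 drops to a single bond, and C7-C5 drops to a single bond. The product `CC(=O)[N:4]1[CH2:5][C@H:7](C)[N:8](C2CC2)[N:9]1C` is a neutral five-membered ring of three nitrogens and two carbons, with the ring atoms in the sequence N4, N9, N8, C7, C5. C7 is a stereocentre in the product as drawn.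

A barrier is counted from the separated molecules; every structure stays as optimised in the gas phase; a solvent model changes the energy alone; every barrier here is an electronic energy at B3LYP-D3(BJ)/def2-SVP.

This step's barrier stands at 11.0 kcal/mol in a conductor-like polarizable continuum model of acetonitrile and at 10.7 kcal/mol in the SMD (solvation model based on density) continuum model of acetonitrile; the shift with the change of model is -0.3 kcal/mol.

Looking at all 224 counted steps of this class, this change of model moves the barrier by -0.7 kcal/mol in the median; -1.2 kcal/mol to -0.3 kcal/mol covers eight of ten steps; this step is one of the counted; it lies at the upper edge of that span.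

Where a further step of this class comes in, its barrier in the conductor-like model of acetonitrile less 0.7 kcal/mol stands for the one in the SMD model of acetonitrile; the margin on that is 0.5 kcal/mol (so far does the span reach from its median); the margin is on the shift alone, not on how true either model is; more than half of the median shift is margin here (0.5 kcal/mol of 0.7 kcal/mol): the direction carries to a further step, the size much less so.

Taking this step as the case, 11.0 kcal/mol less 0.7 kcal/mol is 10.3 kcal/mol, and the calculation in the SMD model of acetonitrile has 10.7 kcal/mol, so that 0.4 kcal/mol lies between the two, inside the margin; with nothing taken off the gap would be 0.3 kcal/mol: on this step the rule does worse than leaving the barrier as it is. On the same geometries the more reliable ωB97M-V/def2-TZVP puts this step's gas-phase barrier 7.1 kcal/mol higher than B3LYP-D3(BJ)/def2-SVP does.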